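What sits at the reacting atoms? The reaction of the 3-cyanophenyl member is drawn as `C=C[N:1]=[N+:2]=[N-:8].N#Cc1cccc([C:6]#[CH:5])c1>>C=C[n:1]1[n:2][n:8][cH:5][c:6]1-c1cccc(C#N)c1`. N1 of the azide `C=C[N:1]=[N+:2]=[N-:8]` carries a vinyl group. C6 of the alkyne `[CH:5]#[C:6]c1cccc(C#N)c1` carries the 3-cyanophenyl group, and C5 carries a hydrogen. Two bonds form, N1-C6 and N8-C5, and the product is `C=Cn1nncc1-c1cccc(C#N)c1`.

What is changed in the second member? Both members share the azide. The alkyne becomes `[CH:5]#[C:6]c1ncco1`, with the oxazol-2-yl group in place of the 3-cyanophenyl group. The change therefore sits directly on C6, an atom on which a new bond forms. The oxazol-2-yl ring is joined to the alkyne through the carbon between its oxygen and its nitrogen. In the 3-cyanophenyl group, the cyano group stands meta to the alkyne.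

What should this change do? The forecaster reasoned that the oxazol-2-yl ring would be strongly electron-poor and would lower the acceptor orbital of the alkyne through conjugation. It thought that the cyano group would act on the alkyne largely by induction. The oxazol-2-yl ring should also meet a smaller penalty beside the vinyl group than the benzene ring with its ortho hydrogens would. The forecaster concluded that the oxazol-2-yl member should have the lower barrier, and it guessed how wide the gap would be.

In the calculation, energies are given in electronic energy at ωB97M-V/def2-TZVP//B3LYP-D3(BJ)/def2-SVP in the gas phase and a barrier is counted from the separated molecules, unless something else is named. The blind forecast that the oxazol-2-yl member would have the lower barrier holds: the barrier in electronic energy above the separated molecules at ωB97M-V/def2-TZVP//B3LYP-D3(BJ)/def2-SVP in the gas phase for the 3-cyanophenyl member, 19.8 kcal/mol, is higher than that for the oxazol-2-yl member, 17.6 kcal/mol. On size, the blind forecast of 1.5 kcal/mol for the gap by which the oxazol-2-yl member would lie below the other, both barriers taken in electronic energy above the separated molecules at ωB97M-V/def2-TZVP//B3LYP-D3(BJ)/def2-SVP in the gas phase, came out 0.7 kcal/mol too small, which counts as a hit. Read from one member to the other, the barrier in electronic energy above the separated molecules at ωB97M-V/def2-TZVP//B3LYP-D3(BJ)/def2-SVP in the gas phase of the 3-cyanophenyl member lies 2.2 kcal/mol above that of the oxazol-2-yl member.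

What happens at the bonds themselves? The group stands on C6. The bond to ask about next is N1-C6. N1-C6 at the transition state of the 3-cyanophenyl member, 2.26 Å, is longer than that bond at the transition state of the oxazol-2-yl member, 2.20 Å. The other forming bond is N8-C5, at the carbon that bears the hydrogen. N8-C5 at the transition state of the 3-cyanophenyl member, 2.09 Å, is shorter than that bond at the transition state of the oxazol-2-yl member, 2.15 Å.

How do the two bonds compare inside each member? The bond orders are of Wiberg's kind, in the IAO basis and the charges are IAO charges, at B3LYP-D3(BJ)/def2-SVP. Within the 3-cyanophenyl member, N1-C6 at the transition state of the 3-cyanophenyl member, 2.26 Å, is longer than N8-C5, 2.09 Å. At the transition state of the oxazol-2-yl member, N8-C5 and N1-C6 are about equally far along. Along the path, the transition state is early in both members.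

What charge do the atoms of the new bonds carry? The charge on N1 at the transition state of the 3-cyanophenyl member, -0.18 e, is more negative than that at the transition state of the oxazol-2-yl member, -0.15 e. At C6, the 3-cyanophenyl member shows a charge of -0.01 e on C6 at the transition state of the 3-cyanophenyl member, and the oxazol-2-yl member shows a charge of -0.03 e on C6 at the transition state of the oxazol-2-yl member. For the other end of the alkyne and of the azide, the two members are about the same in the charge on N8 and the charge on C5, all at the transition state.

Where does the step end? The reaction energy in electronic energy between the separate, relaxed molecules of the two sides at ωB97M-V/def2-TZVP//B3LYP-D3(BJ)/def2-SVP in the gas phase for the oxazol-2-yl member, -75.5 kcal/mol, is lower than that for the 3-cyanophenyl member, -70.4 kcal/mol.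

Last, the barrier in electronic energy above the separated molecules at B3LYP-D3(BJ)/def2-SVP in the gas phase for the oxazol-2-yl member, 10.7 kcal/mol, is lower than that for the 3-cyanophenyl member, 13.5 kcal/mol.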